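I start with what the forecaster could see, and what it could not. It could see the two structures and the bonds that change. It could see no computed number. I take the same place and read the drawing. The step as drawn is `C[SiH:6](C)[CH2:9][C:1](c1ccncc1)=[O:2]>>C[SiH:6](C)[O:2][C:1](c1ccncc1)=[CH2:9]`. As drawn, from left to right, this step is a 1,3-shift of a silyl group from carbon to oxygen.

Now the left side. Si6 carries two methyl groups and a hydrogen, and it is bonded to the methylene carbon C9. C9 is bonded to C1. C1 carries a pyridine ring and a double bond to O2.

Now the right side. Si6 is bonded to O2, and C9 is a terminal methylene end, double-bonded to C1. Si6-O2 forms and Si6-C9 breaks. C1-O2 drops to a single bond, and C9-C1 rises to a double bond.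

What could one say from that alone? The forecaster pictured silicon partly bonded to carbon and oxygen at once, in a cyclic arrangement. It reasoned that trading a silicon-carbon bond for a much stronger silicon-oxygen bond would make the step clearly downhill. The forecaster thought that the pyridine ring should lower the barrier by conjugation. The small groups on silicon should leave the cyclic arrangement easy to reach. The forecaster expected the distortion at silicon to cost a good deal of energy all the same. It guessed a barrier from the balance of these.

For the geometry, the forecaster expected the silicon-carbon bond to be substantially stretched. It expected the silicon-oxygen bond to be well along already, since silicon should expand its coordination readily and the oxygen lone pair should engage early. The forecaster judged that a downhill step needing this much distortion should have a central transition state.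

Now the calculation. I take the bond that breaks. The path opens with Si6-C9 at 1.92 Å at the reactant end of the path. The optimised saddle has Si6-C9 at 2.29 Å at the transition state. The forecast of 2.25 Å for Si6-C9 is 0.04 Å shorter than the calculated value and counts as a hit.

Next, the bond that forms. I fix its end point: the path closes with Si6-O2 at 1.70 Å at the product end of the path. At the saddle I read Si6-O2 at 1.97 Å at the transition state. The forecast of 1.95 Å for Si6-O2 is 0.02 Å shorter than the calculated value and counts as a hit.

How high is the climb? Energies are given in free energy (harmonic, 1 atm) at ωB97M-V/def2-TZVP//B3LYP-D3(BJ)/def2-SVP in the gas phase, unless something else is named, and a barrier is counted from the minimum at the reactant end of the path. The calculation gives a 31.2 kcal/mol barrier in free energy (harmonic, 1 atm) above the minimum at the reactant end of the path at ωB97M-V/def2-TZVP//B3LYP-D3(BJ)/def2-SVP in the gas phase. The blind forecast of 30.0 kcal/mol for the barrier in free energy (harmonic, 1 atm) above the minimum at the reactant end of the path at ωB97M-V/def2-TZVP//B3LYP-D3(BJ)/def2-SVP in the gas phase lies 1.2 kcal/mol under the calculated value and counts as a hit.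

And the far end? The step closes with a reaction energy in free energy (harmonic, 1 atm) between the minima at the two ends of the path at ωB97M-V/def2-TZVP//B3LYP-D3(BJ)/def2-SVP in the gas phase that comes to -9.0 kcal/mol.

I go back to the top of the path and look at the bonds. The charges are IAO charges and the bond orders are of Wiberg's kind, in the IAO basis, at B3LYP-D3(BJ)/def2-SVP. The two bonds at silicon show a bond order of 0.41 for Si6-O2 at the transition state and a bond order of 0.37 for Si6-C9. The two bonds at C1 show a bond order of 1.37 for C9-C1 and a bond order of 1.35 for C1-O2.

I pair the charges, each atom with itself. For silicon I have Si6 with a charge of 0.97 e at the reactant end of the path, then Si6 with a charge of 1.06 e at the transition state. For oxygen I have O2 with a charge of -0.42 e at the reactant end of the path, then O2 with a charge of -0.51 e at the transition state.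

How far has each bond come? Si6-O2 has made 54% of its change in bond order, and Si6-C9 has made 56% of its change in bond order. The two forming and breaking bonds have made 55% of their change in bond order on average. Si6-C9 and Si6-O2 are about equally far along at the transition state. Along the path the bonds change in one stage. The blind forecast that the transition state would be central holds: this is a central transition state.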